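In `C[CH:6]=[CH2:2].[H]/N=[C:7](/C)[NH2:4]>>[H]/N=[C:7](/C)[CH:6](C)[CH2:2][NH2:4]`, a methyl group sits on C6 and another on C7. What changes in this step is this: a carbon-carbon bond forms, a carbon-nitrogen bond forms, a carbon-nitrogen bond breaks and a carbon-carbon double bond becomes a single bond; the class of this step holds steps that start from two molecules, taken from a public data set and computed anew, that share one pattern of such changes with it. For the class it counts which bonds change and which of them share an atom, nothing else in the molecules; no member has more than 10 non-hydrogen atoms. One molecule is propene: its double bond joins C6, which carries the methyl group and one hydrogen, to C2, a terminal methylene carbon. The other molecule is acetamidine: its central carbon C7 carries a methyl group, an imine nitrogen with one hydrogen, and the amino nitrogen N4 with two hydrogens. The new carbon-carbon bond C7-C6 forms between the central carbon of acetamidine and the substituted alkene carbon of propene. The new carbon-nitrogen bond N4-C2 forms between the amino nitrogen and the methylene end. C7-N4 breaks, and C6-C2 drops to a single bond. At the saddle point, C7, C6, C2 and N4 form a ring of four atoms. In the product, the imine carbon C7 bears C6 in place of N4, C6 is a saturated carbon with its methyl group and one hydrogen, and C2 is a methylene carbon bearing the primary amino group N4. Both barriers count from the separated molecules, at B3LYP-D3(BJ)/def2-SVP in the gas phase, with geometries and harmonic frequencies of that level; in this class two molecules meet at the saddle point. The energy that vibrations keep at absolute zero, the zero-point energy, differs between starting point and saddle point: that difference is added to the electronic barrier. A correction of +1.2 kcal/mol leads from this step's barrier of 61.7 kcal/mol in electronic energy to 62.9 kcal/mol with zero-point energy. Over 210 counted steps of the class: a median correction of +1.1 kcal/mol, +0.3 kcal/mol to +1.9 kcal/mol for four in five; this step's correction lies inside that range. For a further step of the class: its electronic barrier plus 1.1 kcal/mol, margin 0.8 kcal/mol: enough in at least four of five counted steps. Here: 61.7 kcal/mol plus 1.1 kcal/mol makes 62.8 kcal/mol, against 62.9 kcal/mol computed: 0.1 kcal/mol apart, inside the margin.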